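`[H]/N=[C:2](\N)[N:4](N)C/[C:3](C)=[N:8]\[H]`

As drawn, C3 bears a methyl group and a methylene group, N4 bears an amino group, and C2 bears an amino group and an imine nitrogen: `[H]/N=[C:2](\N)[N:4](N)C/[C:3](C)=[N:8]\[H]>>[H]/N=[C:2](\N)[NH:8][C:3]1(C)C[N:4]1N`. Two carbon-nitrogen bonds form, a carbon-nitrogen bond breaks and a carbon-nitrogen double bond becomes a single bond: this step and the other members of its class, steps that start from one molecule, taken from a public data set and computed anew, share this pattern of bonds. In the steps of one class the same bonds change and the same ones share an atom; the members have at most 10 non-hydrogen atoms.

What is the reactant? It is one open-chain molecule with two carbon-nitrogen double bonds. C2 carries three nitrogens, one of them N4, and its double bond goes to the imine nitrogen. The methylene group links N4 to C3, and C3 is doubly bonded to N8, which bears one hydrogen.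

Which bonds change? N4-C3 forms and C2-N8 forms. N4-C2 breaks. C3-N8 drops to a single bond. At the saddle point the reacting atoms C2, N4, C3 and N8 form a ring of four atoms.

What is new in the product? It holds a three-membered ring of C3, N4 and the methylene carbon, and N4 bears its amino group in that ring. C2 now bears N8 in the place of N4, and N8 links C2 to the ring at C3.

B3LYP-D3(BJ)/def2-SVP, gas phase, for energies, geometries and harmonic frequencies alike; in this class one molecule passes through the saddle point, and both barriers count from the minimum at the reactant end of the path. A barrier with zero-point energy is the electronic barrier plus the change in the energy that vibrations retain at absolute zero. This step has an electronic barrier of 69.0 kcal/mol; with zero-point energy it stands at 67.8 kcal/mol: a correction of -1.2 kcal/mol. Four in five of 97 counted steps of the class show a correction from -3.4 kcal/mol to -1.0 kcal/mol, median -1.9 kcal/mol; this step's correction lies inside that range. With only the electronic barrier of a further step in hand: take off 1.9 kcal/mol, keep 1.5 kcal/mol as margin; at least four of five counted steps lay inside. Here: 69.0 kcal/mol less 1.9 kcal/mol leaves 67.1 kcal/mol, against 67.8 kcal/mol computed: 0.7 kcal/mol apart, inside the margin.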